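A: The ring on the left of `FC(F)(F)O[C@H:5]1[CH2:1][C:9](c2ccccc2)=[N:2]1>>FC(F)(F)O/[CH:5]=[N:2]/[C:9](c1ccccc1)=[CH2:1]` carries a trifluoromethoxy group and a hydrogen on C5 and a phenyl group on C9. C1 is a methylene between those two carbons, and N2, double-bonded to C9, closes the four-membered ring on the other side.

B: And on the right?

A: An open chain. C1 is now a methylene end on C9, which keeps its phenyl group. N2 links C9 to C5, and C5 keeps its trifluoromethoxy group.

B: Which bonds change?

A: C1-C5 breaks. C1-C9 rises to a double bond, N2-C5 rises to a double bond, and C9-N2 drops to a single bond.

B: What class of step is that?

A: As drawn, from left to right, this step is a four-electron ring opening of a 1-azetine.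

B: Where do the structures come from?

A: The saddle point and the minima on both sides were optimised at B3LYP-D3(BJ)/def2-SVP in the gas phase. Every other level is a single point on those structures.

B: Then three questions stand open. What does each other level do to the barrier? How high is the barrier at each level? What does the reaction energy come to at each level?

A: For all of these, energies are given in electronic energy at B3LYP-D3(BJ)/def2-SVP in the gas phase, unless something else is named, and a barrier is counted from the reactant at its lowest located minimum.

B: Start with the shifts, level by level.

A: The first is a change of basis set alone: going from B3LYP-D3(BJ)/def2-SVP to B3LYP-D3(BJ)/def2-TZVP//B3LYP-D3(BJ)/def2-SVP, in electronic energy in the gas phase, moves the barrier, counted from the reactant at its lowest located minimum, by 0.0 kcal/mol, which counts as about the same.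

B: And with a change of both functional and basis set?

A: Here, going from B3LYP-D3(BJ)/def2-SVP to M06-2X/6-311+G(d,p)//B3LYP-D3(BJ)/def2-SVP, in electronic energy in the gas phase, raises the barrier, counted from the reactant at its lowest located minimum, by 3.2 kcal/mol. Its companion with the other basis set comes next: going from B3LYP-D3(BJ)/def2-SVP to M06-2X/6-31G(d)//B3LYP-D3(BJ)/def2-SVP, in electronic energy in the gas phase, raises the barrier, counted from the reactant at its lowest located minimum, by 3.3 kcal/mol.

B: Two levels remain.

A: Taking the first of them, going from B3LYP-D3(BJ)/def2-SVP to ωB97M-V/def2-TZVP//B3LYP-D3(BJ)/def2-SVP, in electronic energy in the gas phase, raises the barrier, counted from the reactant at its lowest located minimum, by 3.6 kcal/mol. For the last of them, going from B3LYP-D3(BJ)/def2-SVP to ωB97X-D/def2-TZVP//B3LYP-D3(BJ)/def2-SVP, in electronic energy in the gas phase, raises the barrier, counted from the reactant at its lowest located minimum, by 4.5 kcal/mol.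

B: How high is the barrier itself at each level, in that order?

A: Keeping the structures of the saddle point and of the minima on both sides as B3LYP-D3(BJ)/def2-SVP gave them, the barrier in electronic energy above the reactant at its lowest located minimum in the gas phase is 27.1 kcal/mol at B3LYP-D3(BJ)/def2-SVP, 27.0 kcal/mol at B3LYP-D3(BJ)/def2-TZVP, 30.3 kcal/mol at M06-2X/6-311+G(d,p), 30.4 kcal/mol at M06-2X/6-31G(d), 30.6 kcal/mol at ωB97M-V/def2-TZVP and 31.6 kcal/mol at ωB97X-D/def2-TZVP.

B: Now the two sides of the step. What is the reaction energy at the level of the geometry?

A: The calculation arrives at a reaction energy in electronic energy between the separate, relaxed molecules of the two sides at B3LYP-D3(BJ)/def2-SVP in the gas phase that comes to -6.8 kcal/mol.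

B: And with the change of basis set alone?

A: That level brings a reaction energy in electronic energy between the separate, relaxed molecules of the two sides at B3LYP-D3(BJ)/def2-TZVP//B3LYP-D3(BJ)/def2-SVP in the gas phase that comes to -6.8 kcal/mol.

B: And the remaining levels, in the same order?

A: The next level brings a reaction energy in electronic energy between the separate, relaxed molecules of the two sides at M06-2X/6-311+G(d,p)//B3LYP-D3(BJ)/def2-SVP in the gas phase that comes to -2.9 kcal/mol. Its companion with the other basis set brings a reaction energy in electronic energy between the separate, relaxed molecules of the two sides at M06-2X/6-31G(d)//B3LYP-D3(BJ)/def2-SVP in the gas phase that comes to -2.6 kcal/mol. Then comes a reaction energy in electronic energy between the separate, relaxed molecules of the two sides at ωB97M-V/def2-TZVP//B3LYP-D3(BJ)/def2-SVP in the gas phase that comes to -1.8 kcal/mol. The final level brings a reaction energy in electronic energy between the separate, relaxed molecules of the two sides at ωB97X-D/def2-TZVP//B3LYP-D3(BJ)/def2-SVP in the gas phase that comes to -1.4 kcal/mol.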